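`N#C[C@@H:6]([O:4][CH:1]=[CH2:7])[CH:3]=[CH2:2]`

The ring of reacting atoms at the saddle point has six atoms, C7, C1, O4, C6, C3 and C2, and its shape is a boat, in this step: `N#C[C@@H:6]([O:4][CH:1]=[CH2:7])[CH:3]=[CH2:2]>>N#C/[CH:6]=[CH:3]\[CH2:2][CH2:7][CH:1]=[O:4]`.

Reading the left side: C6 carries the cyano group and is bonded to O4 and to C3. O4 goes on to C1, and C1 is double-bonded to C7, a methylene end. C3 is double-bonded to C2, the other methylene end. On the right side, the cyano group is still on C6, and a chain runs from C3 through C2 and C7 to C1, with O4 on C1. So C7-C2 forms and O4-C6 breaks. C1-O4 rises to a double bond, C6-C3 rises to a double bond, C7-C1 drops to a single bond and C3-C2 drops to a single bond.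

As drawn, from left to right, this step is a Claisen-type [3,3]-sigmatropic rearrangement of an allyl vinyl or allyl aryl ether, sulfide or amine.

The structures come from B3LYP-D3(BJ)/def2-SVP: the saddle point and the minima on both sides were optimised there. B3LYP-D3(BJ)/def2-TZVP and PBE0-D3(BJ)/def2-SVP enter as single points on those same structures. Open for me: how high is the barrier at each of the three levels? What does going to each of the other two do to it, and in which direction? And what is the reaction energy at each of them?

Energies are given in electronic energy at B3LYP-D3(BJ)/def2-SVP in the gas phase and a barrier is counted from the reactant at its lowest located minimum, unless something else is named.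

Take the change of basis set on the same functional first: set against B3LYP-D3(BJ)/def2-SVP, B3LYP-D3(BJ)/def2-TZVP//B3LYP-D3(BJ)/def2-SVP moves the barrier, counted from the reactant at its lowest located minimum, by 0.9 kcal/mol: the two values count as about the same; both barriers are in electronic energy in the gas phase. Then the other functional on the same basis set: set against B3LYP-D3(BJ)/def2-SVP, PBE0-D3(BJ)/def2-SVP//B3LYP-D3(BJ)/def2-SVP raises the barrier, counted from the reactant at its lowest located minimum, by 3.6 kcal/mol; both barriers are in electronic energy in the gas phase.

Now the barriers themselves, in that same order, with the geometry's own level in front: one set of structures, the saddle point and the minima on both sides as optimised at B3LYP-D3(BJ)/def2-SVP, gives a barrier in electronic energy above the reactant at its lowest located minimum in the gas phase of 26.3 kcal/mol at B3LYP-D3(BJ)/def2-SVP, 25.4 kcal/mol at B3LYP-D3(BJ)/def2-TZVP and 29.9 kcal/mol at PBE0-D3(BJ)/def2-SVP.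

Now the other end of the path, product against reactant. The step comes out with a reaction energy of -27.0 kcal/mol in electronic energy between the reactant and the product, each at its lowest located minimum at B3LYP-D3(BJ)/def2-SVP in the gas phase. The first single point returns a reaction energy of -26.0 kcal/mol in electronic energy between the reactant and the product, each at its lowest located minimum at B3LYP-D3(BJ)/def2-TZVP//B3LYP-D3(BJ)/def2-SVP in the gas phase. The second single point returns a reaction energy of -28.5 kcal/mol in electronic energy between the reactant and the product, each at its lowest located minimum at PBE0-D3(BJ)/def2-SVP//B3LYP-D3(BJ)/def2-SVP in the gas phase.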